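`[cH:11]1[cH:9][n:10][n:5][cH:1][n:4]1.[CH2:3]=[CH2:2]>>[CH:11]1=[N:4][C@@H:1]2[N:5]=[N:10][C@H:9]1[CH2:3][CH2:2]2`

`[cH:11]1[cH:9][n:10][n:5][cH:1][n:4]1.CCC[CH:2]=[CH2:3]>>CCC[C@@H:2]1[C@@H:1]2[N:5]=[N:10][C@@H:9]([CH:11]=[N:4]2)[CH2:3]1`

The two reactions shown share their class: either one, taken from left to right as drawn, is a Diels-Alder reaction of an azine with an alkene or allene.

Both reactions start from the same azine, a six-membered ring holding three nitrogens. Its ring atoms, in sequence: C11, C9, N10, N5, C1, N4. The partner on the left-hand side is an alkene, with C3 and C2 as its double-bonded carbons. The right-hand side of each reaction is one bridged bicyclic molecule, with three bridges of two atoms each linking C1 and C9: N5 with N10, N4 with C11, C2 with C3.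

New on the right in both members: C9-C3 and C1-C2. No pair of atoms loses its bond altogether. C3-C2 drops to a single bond. In the azine ring, C9-N10, N5-C1, C11-C9 and C1-N4 each drop to a single bond. N10-N5 rises to a double bond, and C11-N4 rises to a double bond.

One group changes, and it is on C2: hydrogen in the hydrogen member, propyl in the propyl member. So it sits directly on an atom whose bonds change. On the left-hand side that atom is the alkene carbon C2. On the right-hand side the group is still on C2, now the carbon of the new C1-C2 bond, next to the bridgehead C1.

The four reaction energies are computed at B3LYP-D3(BJ)/def2-SVP for the gas phase; lower means further towards the negative; at 1.0 kcal/mol or less apart, two reaction energies are too close to call; neither kind of energy has structures of its own: structures and harmonic frequencies are those of B3LYP-D3(BJ)/def2-SVP; right-hand side less left-hand side, taken between the separate, relaxed molecules of the two sides: that is either member's reaction energy; free energy is meant at 298.15 K, with each molecule as an ideal gas at 1 atm; both reactions join two molecules into one; the entropy lost with the free motion of two molecules enters only the free energy, with a plus sign.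

The reaction energies in electronic energy are -18.0 kcal/mol (the hydrogen member) and -16.4 kcal/mol (the propyl member): a difference of 1.6 kcal/mol, and the hydrogen member lies lower.

In free energy, -1.0 kcal/mol is computed as the reaction energy of the hydrogen member, 1.8 kcal/mol as that of the propyl member; the two differ by 2.8 kcal/mol, with the hydrogen member the lower.

The propyl member's reaction energy less the hydrogen member's equals the energy of an exchange on paper, in which the propyl member's reaction runs forwards and the hydrogen member's backwards.

Between electronic energy and free energy the shifts in reaction energy are +17.0 kcal/mol for the hydrogen member, +18.2 kcal/mol for the propyl member; the difference between the two changes by 1.2 kcal/mol, from +1.6 kcal/mol to +2.8 kcal/mol.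

For this class the count runs over 319 pairs, which draw on 277 reactions: by size, reaction energies shift by 18.9 kcal/mol in the median and differences change by 0.6 kcal/mol; eight in ten differences change by no more than 1.1 kcal/mol; ranking is possible in electronic energy for 233 pairs: in free energy the ranking comes out the same in 213, opposite in none, too close to call in 20; this pair was itself counted for the class.

If a pair is a new one of this class, the difference in electronic energy is kept as the estimate in free energy, with 1.1 kcal/mol either way covering eight cases out of ten; of the 233 ranked pairs the ranking survives in 213; one reaction energy alone shifts by 18.9 kcal/mol in the median, at least double the 0.6 kcal/mol of a difference; agreement between the two settings is counted; the accuracy of the harmonic treatment is a separate matter.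

The rule, applied to this pair, misses by 1.2 kcal/mol, outside the 1.1 kcal/mol allowed; in electronic energy as in free energy, the lower reaction energy belongs to the hydrogen member.

How often such an estimate holds was counted on some computed cases of the class; for further cases it may hold less often.

With the geometries unchanged, a better level, ωB97M-V/def2-TZVP, gives electronic reaction energies of -21.1 kcal/mol for the hydrogen member and -20.0 kcal/mol for the propyl member. In free energy that makes -1.8 kcal/mol for the propyl member, too near zero to call uphill or downhill.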